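In `N[c:2]1[cH:9]cn[nH:8]1` a five-membered ring carries an amino group on C2. C2 is bonded within the ring to C9, which bears the hydrogen H9, and to N8, the ring nitrogen that carries its own hydrogen. The product `N[C@@H:2]1[C+:9]=C[N-][NH:8]1` keeps the ring and the amino group. The former H9 now sits on C2, C9 is drawn with a positive formal charge, and the ring nitrogen next to N8 is drawn with a negative one.

The step is a shift of one hydrogen between neighbouring ring carbons: C9-H9 breaks and C2-H9 forms. At the saddle point C2, C9 and H9 make up a three-membered ring of reacting atoms, while N8 stands outside it. The labelled reaction is `N[c:2]1[cH:9]cn[nH:8]1>>N[C@@H:2]1[C+:9]=C[N-][NH:8]1`.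

The saddle point and the minima on both sides of it were optimised at B3LYP-D3(BJ)/def2-SVP; the other levels enter as single points on those structures. How high is the barrier for moving H9 onto a carbon that already holds the amino group? What does each further level make of it? By how much does each differ from the level of the geometries?

One convention applies to every energy below: barriers are counted from the minimum at the reactant end of the path; unless something else is named they are given in electronic energy, in the gas phase, at B3LYP-D3(BJ)/def2-SVP. For the hydrogen shift, the barrier in electronic energy above the minimum at the reactant end of the path in the gas phase, always with the saddle point and the minima on both sides as optimised at B3LYP-D3(BJ)/def2-SVP, comes to 84.0 kcal/mol at B3LYP-D3(BJ)/def2-SVP, 83.8 kcal/mol at M06-2X/def2-TZVP and 80.8 kcal/mol at ωB97M-V/def2-TZVP.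

The energy of the charge-separated product is a separate matter. For the level of the geometries the calculation returns a reaction energy of 82.1 kcal/mol in electronic energy between the minima at the two ends of the path at B3LYP-D3(BJ)/def2-SVP in the gas phase. The first single-point level yields a reaction energy of 82.6 kcal/mol in electronic energy between the minima at the two ends of the path at M06-2X/def2-TZVP//B3LYP-D3(BJ)/def2-SVP in the gas phase. The second yields a reaction energy of 79.4 kcal/mol in electronic energy between the minima at the two ends of the path at ωB97M-V/def2-TZVP//B3LYP-D3(BJ)/def2-SVP in the gas phase.

There remain the differences in the barrier, taken in the same order of levels. For the first, set against B3LYP-D3(BJ)/def2-SVP, M06-2X/def2-TZVP//B3LYP-D3(BJ)/def2-SVP moves the barrier, counted from the minimum at the reactant end of the path, by 0.2 kcal/mol, which counts as about the same, both in electronic energy in the gas phase. For the second, set against B3LYP-D3(BJ)/def2-SVP, ωB97M-V/def2-TZVP//B3LYP-D3(BJ)/def2-SVP lowers the barrier, counted from the minimum at the reactant end of the path, by 3.2 kcal/mol, both in electronic energy in the gas phase.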